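`COC(=O)[C:8]1=[C:7](c2ccccc2F)[N:1](C)[C:6](=[O:3])[C:5]1=[O:9]>>COC(=O)[C:8](/[C:7](c1ccccc1F)=[N:1]/C)=[C:5]=[O:9].[C-:6]#[O+:3]`

`COC(=O)[C:8]1=[C:7](c2ccccc2)[N:1](C)[C:6](=[O:3])[C:5]1=[O:9]>>COC(=O)[C:8](/[C:7](c1ccccc1)=[N:1]/C)=[C:5]=[O:9].[C-:6]#[O+:3]`

The two reactions shown share their class: either one, taken from left to right as drawn, is a loss of carbon monoxide from a pyrrole-2,3-dione to an imidoylketene.

The 2-fluorophenyl member and the phenyl member share one framework: in each, the left-hand side is a single molecule built on a five-membered ring that contains one nitrogen atom. Its ring atoms run N1, C6, C5, C8, C7 and back to N1. N1 carries a methyl group, C6 and C5 carry the carbonyl oxygens O3 and O9, and C8 carries the methyl ester group. A double bond joins C8 and C7. The right-hand side of each reaction is two molecules: an open-chain imidoylketene and carbon monoxide, the latter made of C6 and O3.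

The same bonds change in both reactions. N1-C6 and C6-C5 break, and the five-membered ring is gone. N1-C7 rises to a double bond, and C5-C8 rises to a double bond, which gives the ketene unit C8, C5, O9. C8-C7 drops to a single bond, and C6-O3 rises to a triple bond.

The one group that is changed stands on C7: a 2-fluorophenyl group in the 2-fluorophenyl member, a phenyl group in the phenyl member. It sits on that atom on both sides, so it is bonded directly to an atom whose bonds change. In the 2-fluorophenyl group, the fluorine atom is on the ring carbon next to the one bonded to C7.

The four numbers rest on the structures optimised at B3LYP-D3(BJ)/def2-SVP, on which the harmonic frequencies are computed at the same level; two reaction energies within 1.0 kcal/mol of each other are too close to call; otherwise the more negative one is named as the lower; only the kind of energy changes; level and medium stay B3LYP-D3(BJ)/def2-SVP and the gas phase; either member's reaction energy is a difference between the separate, relaxed molecules of the two sides: right-hand side less left-hand side; each free energy is that of ideal gases at 1 atm and 298.15 K; two product molecules have more free motion than the one reactant had, and only the free energy counts that gain of entropy.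

Taken in electronic energy, the reaction energy is 39.1 kcal/mol in the 2-fluorophenyl member's case and 40.4 kcal/mol in the phenyl member's, so that the 2-fluorophenyl member lies 1.3 kcal/mol lower.

The reaction energies in free energy are 22.8 kcal/mol (the 2-fluorophenyl member) and 23.9 kcal/mol (the phenyl member), so that the 2-fluorophenyl member lies 1.1 kcal/mol lower.

The difference, the phenyl member's reaction energy less the 2-fluorophenyl member's, is what a formal exchange would cost or give: the phenyl member's reaction forwards together with the 2-fluorophenyl member's backwards.

The 2-fluorophenyl member's reaction energy shifts by -16.3 kcal/mol between electronic energy and free energy; the phenyl member's shifts by -16.5 kcal/mol; with its sign, the difference is +1.3 kcal/mol before and +1.1 kcal/mol after the change, 0.2 kcal/mol apart.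

In this class, where 202 pairs of 139 reactions are counted, the median shift of a reaction energy is 16.5 kcal/mol in size, the median change of a difference 0.4 kcal/mol; eight in ten differences change by 0.8 kcal/mol or less; 150 pairs can be ranked in electronic energy, and in free energy the ranking is unchanged in 144, reversed in none and lost, as too close, in 6; that count includes this pair.

For one more pair from the class, carry the difference in electronic energy over unchanged; eight times out of ten the difference in free energy lies within 0.8 kcal/mol of that; the ranking is kept in 144 of 150 ranked pairs; one reaction energy alone shifts by 16.5 kcal/mol in the median, at least double the 0.4 kcal/mol of a difference; what is measured is the change of the kind of energy, not the error of the harmonic treatment.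

This pair: a change of 0.2 kcal/mol in the difference, within the 0.8 kcal/mol that covers eight pairs in ten; the ranking is the same both times: the 2-fluorophenyl member lies lower in electronic energy and in free energy.

How often such an estimate holds was counted on some computed cases of the class; for further cases it may hold less often.

On the same geometries the more reliable ωB97M-V/def2-TZVP gives electronic reaction energies of +28.4 kcal/mol for the 2-fluorophenyl member and +29.4 kcal/mol for the phenyl member.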